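In `C=C/[CH:6]=[N+:8](/C)[O-:9]`, C6 carries a vinyl group and is double-bonded to N8, which bears a methyl group, a formal positive charge and O9 with a formal negative charge. In `C[C:4]#[C:1]c1ccoc1`, a triple bond joins C4, which carries a methyl group, to C1, which carries a furan ring. The step as drawn is `C=C/[CH:6]=[N+:8](/C)[O-:9].C[C:4]#[C:1]c1ccoc1>>C=C[C@H:6]1[N:8](C)[O:9][C:1](c2ccoc2)=[C:4]1C`. As drawn, from left to right, this step is a 1,3-dipolar cycloaddition of a nitrone to an alkyne. Two bonds form, C6-C4 and O9-C1, and the atoms C6, N8, O9, C1 and C4 close a ring of five. C6-N8 drops to a single bond, and C1-C4 drops from a triple to a double bond.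

From the structures one would expect the substituents to matter for both the barrier and the reaction energy. The forecaster reasoned that the vinyl group on C6 would lower the energy of the nitrone through conjugation and so raise the barrier. The forecaster thought that the two substituents on the alkyne and a supposed loss of conjugation with the furan ring (a mistake, as the furan stays conjugated with the C1-C4 double bond) would add to the barrier, and that the alkyne would have to bend at both carbons. The forecaster reasoned that trading the pi bonds of the two partners for two new single bonds should make the step strongly downhill. The forecaster concluded that the lost vinyl conjugation at C6 would reduce that driving force.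

The level is ωB97M-V/def2-TZVP//B3LYP-D3(BJ)/def2-SVP in the gas phase, the energies are given in electronic energy and a barrier is counted from the separated molecules, unless something else is named. On this footing the calculation gives a 16.0 kcal/mol barrier in electronic energy above the separated molecules at ωB97M-V/def2-TZVP//B3LYP-D3(BJ)/def2-SVP in the gas phase. Concerning that height, the blind forecast of 21.0 kcal/mol for the barrier in electronic energy above the separated molecules at ωB97M-V/def2-TZVP//B3LYP-D3(BJ)/def2-SVP in the gas phase came out 5.0 kcal/mol too high.

The same saddle point carries other numbers once the kind of energy changes. The first refinement yields a 17.1 kcal/mol barrier in electronic energy with zero-point energy above the separated molecules at ωB97M-V/def2-TZVP//B3LYP-D3(BJ)/def2-SVP in the gas phase. The step to enthalpy yields a 16.4 kcal/mol barrier in enthalpy above the separated molecules at ωB97M-V/def2-TZVP//B3LYP-D3(BJ)/def2-SVP in the gas phase. The step to free energy brings a 31.2 kcal/mol barrier in free energy (harmonic, 1 atm) above the separated molecules at ωB97M-V/def2-TZVP//B3LYP-D3(BJ)/def2-SVP in the gas phase.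

The treatment of low modes after Grimme gives each vibration an entropy between that of a harmonic oscillator and that of a free rotor, the closer to the rotor the softer the vibration, while zero-point energy and enthalpy stay harmonic. That treatment yields a 31.3 kcal/mol barrier in free energy (low modes after Grimme, 1 atm) above the separated molecules at ωB97M-V/def2-TZVP//B3LYP-D3(BJ)/def2-SVP in the gas phase. Another standard state yields a 29.3 kcal/mol barrier in free energy (harmonic, 1 M) above the separated molecules at ωB97M-V/def2-TZVP//B3LYP-D3(BJ)/def2-SVP in the gas phase. With the low modes treated the same way, the calculation reaches a 29.4 kcal/mol barrier in free energy (low modes after Grimme, 1 M) above the separated molecules at ωB97M-V/def2-TZVP//B3LYP-D3(BJ)/def2-SVP in the gas phase.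

The geometries can also stay fixed while the method changes. The barrier in electronic energy above the separated molecules in the gas phase, always with the saddle point and the minima on both sides as optimised at B3LYP-D3(BJ)/def2-SVP, comes to 11.9 kcal/mol at B3LYP-D3(BJ)/def2-SVP, 12.9 kcal/mol at M06-2X/6-31G(d), 10.6 kcal/mol at PBE0-D3(BJ)/def2-SVP, 15.3 kcal/mol at PBE0-D3(BJ)/def2-TZVP and 16.0 kcal/mol at ωB97M-V/def2-TZVP. Set against the level of the geometries, in electronic energy in the gas phase, the change from B3LYP-D3(BJ)/def2-SVP to PBE0-D3(BJ)/def2-SVP//B3LYP-D3(BJ)/def2-SVP lowers the barrier, counted from the separated molecules, by 1.3 kcal/mol. In the second such comparison, in electronic energy in the gas phase, the change from B3LYP-D3(BJ)/def2-SVP to PBE0-D3(BJ)/def2-TZVP//B3LYP-D3(BJ)/def2-SVP raises the barrier, counted from the separated molecules, by 3.4 kcal/mol.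

The step leads on to the ring. The path closes with a -37.4 kcal/mol reaction energy in electronic energy between the minima at the two ends of the path at ωB97M-V/def2-TZVP//B3LYP-D3(BJ)/def2-SVP in the gas phase. Its companion is a -30.7 kcal/mol reaction energy in electronic energy between the minima at the two ends of the path at B3LYP-D3(BJ)/def2-SVP in the gas phase. Beside these stands a -44.2 kcal/mol reaction energy in electronic energy between the separate, relaxed molecules of the two sides at ωB97M-V/def2-TZVP//B3LYP-D3(BJ)/def2-SVP in the gas phase. The blind forecast of -36.0 kcal/mol for the reaction energy in electronic energy between the separate, relaxed molecules of the two sides at ωB97M-V/def2-TZVP//B3LYP-D3(BJ)/def2-SVP in the gas phase came out 8.2 kcal/mol too high.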